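`C[C:3](=[O:1])[C@@H:9](c1ccncc1)[SiH:4](C)C>>C/[C:3]([O:1][SiH:4](C)C)=[CH:9]\c1ccncc1`

`COC(OC)[C@@H:9]([C:3](C)=[O:1])[SiH:4](C)C>>COC(OC)/[CH:9]=[C:3](\C)[O:1][SiH:4](C)C`

Each of the two reactions drawn here, read from left to right, is a 1,3-shift of a silyl group from carbon to oxygen.

Both reactions start from the same core: a methyl ketone, with C3 as the carbonyl carbon and O1 as its oxygen. Next to C3 stands C9, which carries one hydrogen and a dimethylsilyl group. The silicon of that group, Si4, bears two methyl groups and one hydrogen, and all three stay in place. In the 4-pyridyl member and the dimethoxymethyl member alike, one bond forms and one breaks: Si4-O1 forms and Si4-C9 breaks. In the same step, C9-C3 rises to a double bond and C3-O1 drops to a single bond. The one group that is changed stands directly on C9, an atom that loses its bond to silicon. In the 4-pyridyl member it is a pyridine ring, joined through the carbon opposite the ring nitrogen. That ring has six atoms. In the dimethoxymethyl member it is a single carbon bearing one hydrogen and two methoxy groups. Neither group has a bond that forms or breaks. Each product is a silyl enol ether, with the methyl group still on C3 and the changed group still on C9.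

The geometries come from B3LYP-D3(BJ)/def2-SVP for both kinds of energy, the harmonic frequencies from the same level; the barriers are given at B3LYP-D3(BJ)/def2-SVP, in the gas phase, all of them; a barrier means, for both members, the height above the reactant at its lowest located minimum; a gap is called only where it is larger than 1.0 kcal/mol; a free energy here means 298.15 K and an ideal gas at 1 atm for every molecule. The 4-pyridyl member comes to a barrier of 30.1 kcal/mol in electronic energy, the dimethoxymethyl member to one of 33.3 kcal/mol; between the two lies a gap of 3.2 kcal/mol, the 4-pyridyl member being the lower. In free energy the calculation gives 29.5 kcal/mol for the 4-pyridyl member and 32.8 kcal/mol for the dimethoxymethyl member: the 4-pyridyl member has the lower barrier, by 3.3 kcal/mol. The 4-pyridyl member's barrier moves by -0.6 kcal/mol from electronic energy to free energy, the dimethoxymethyl member's by -0.5 kcal/mol; the gap between the two, counted as the dimethoxymethyl member's barrier less the 4-pyridyl member's, changes from +3.2 kcal/mol to +3.3 kcal/mol, by 0.1 kcal/mol. Taking the counted pairs of the class together, 196 pairs of 185 reactions, the median size of a barrier's move is 0.4 kcal/mol, that of a gap's move 0.5 kcal/mol; 0.9 kcal/mol or less is the move of eight gaps in ten; among the 127 pairs with a called gap in electronic energy the order is the same in free energy for 105, the other way round for none and too close to call for 22; this pair is one of those counted. With a further pair of the class in view, what the gap is in electronic energy serves as the estimate in free energy, and eight of ten stay within 0.9 kcal/mol of that; a barrier's own median move, 0.4 kcal/mol, does not exceed a gap's 0.5 kcal/mol; the 0.9 kcal/mol comes from the spread of the gaps' moves and says nothing of the error of the harmonic treatment. This pair's gap moves by 0.1 kcal/mol, within the allowance of 0.9 kcal/mol; the order of the two holds, with the 4-pyridyl member the lower in electronic energy as in free energy.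

How often such an estimate holds was counted on some computed cases of the class; for further cases it may hold less often.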